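Which groups sit on the reacting atoms? In `CN(C)C(=O)[c:10]1[n:9][n:7][cH:5][n:3][n:11]1`, a six-membered ring of four nitrogens and two carbons, C10 bears the dimethylamide group and C5, opposite it in the ring, bears a hydrogen. In `[CH:4]#[CH:2]`, C4 and C2 each bear a hydrogen.

Which reaction is drawn? The step runs `CN(C)C(=O)[c:10]1[n:9][n:7][cH:5][n:3][n:11]1.[CH:4]#[CH:2]>>CN(C)C(=O)[C@@:10]12[N:9]=[N:7][C@@H:5]([N:3]=[N:11]1)[CH:2]=[CH:4]2`. As drawn, from left to right, this step is a Diels-Alder reaction of an azine with an alkyne.

Which bonds form? Two bonds form: C10-C4 and C5-C2. The two alkyne carbons become joined to the two ring carbons.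

What happens to the bonds already present? C10-N9, C10-N11, N3-C5 and N7-C5 each drop to a single bond. N9-N7 and N11-N3 each rise to a double bond. C4-C2 drops from a triple to a double bond.

What is new in the product? It has a bicyclic skeleton, with C10 and C5 as bridgeheads linked by three bridges of two atoms each. C10 now bears four single bonds, one of them to the dimethylamide group, and C5 bears three ring bonds and its hydrogen.

Counted from the separated molecules: electronic energies, gas phase, geometries from B3LYP-D3(BJ)/def2-SVP throughout. +0.3 kcal/mol: by so much this step's barrier moves from M06-2X/def2-TZVP, 12.2 kcal/mol, to ωB97M-V/def2-TZVP, 12.5 kcal/mol. In its class 182 steps are computed alike, median move -0.2 kcal/mol; eight of ten are found in the span from -0.7 kcal/mol to +0.2 kcal/mol: this step lies over the upper end of that span. The class's median move, -0.2 kcal/mol, is slight, and the allowance is what counts; for a next step computed alike expect the barrier at ωB97M-V/def2-TZVP within 0.5 kcal/mol of its barrier at M06-2X/def2-TZVP plus the class's median: no fewer than eight of ten counted steps lay within the allowance. The bare distance between this step's two barriers is 0.3 kcal/mol; the median puts the sum at 12.0 kcal/mol, a distance of 0.5 kcal/mol: within the allowance; here the barrier at M06-2X/def2-TZVP taken as it is lies nearer than the sum; the allowance is the longer of the span's two sides from the median, so a step beyond the end nearer the median can still lie within the allowance. This step belongs to the 182 steps counted.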